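The reactant `O=C[c:9]1[nH][cH:4][n:8][cH:2]1` is a five-membered ring of three carbons and two nitrogens. C9 carries the formyl group and is bonded within the ring to C2 and to the nitrogen that bears a hydrogen. That same nitrogen is also bonded to C4, so C9 and C4 are its two ring neighbours. C4 carries one hydrogen and is joined on its other side to N8, the ring nitrogen that has no hydrogen. N8 is in turn joined to C2, which carries one hydrogen and completes the ring back to C9.

The product `O=C[C@:9]12N[C@H:4]1[N:8]=[CH:2]2` holds the same atoms in a bicyclic skeleton. C9-C4 forms across the ring. The new bond, with the hydrogen-bearing nitrogen that already bridges its two ends, makes a ring of three atoms. On the other side of the new bond, C9, C4, N8 and C2 make a ring of four atoms. In the product C9 has four single bonds: to the formyl carbon, to the nitrogen, to C4 and to C2. C4 is likewise saturated, and both carbons are now stereocentres. The only double bond left within the skeleton is drawn between C2 and N8, and the formyl group appears unchanged on both sides of the arrow. No bond of the drawn reactant is cut, and the reacting atoms C4 and C9 at the transition state form a ring of three atoms with the bridging nitrogen.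

Three questions are open once the structures have been read. How high does the energy stand along the closure of C9-C4? Where on the path does the transition state lie? How long is the new bond, and what is its bond order, near each end of the stretch in which the bonds change?

Conventions come before any value: what follows is electronic energy at B3LYP-D3(BJ)/def2-SVP in the gas phase wherever nothing else is named, with each barrier counted from the minimum at the reactant end of the path, and the bond orders are of Wiberg's kind, in the IAO basis.

The place to look near the reactant end is the gap between the two carbons across the ring. At this level of theory, 8% into the stretch of the path in which the bonds change, the energy at B3LYP-D3(BJ)/def2-SVP stands at 98.0 kcal/mol; C9-C4 is 1.92 Å long (bond order 0.20).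

The next matter is the position of the highest point. According to the calculation, the transition state comes at 24% of the stretch of the path in which the bonds change. The path at this level shows a 100.0 kcal/mol barrier in electronic energy above the minimum at the reactant end of the path at B3LYP-D3(BJ)/def2-SVP in the gas phase, and a single-point energy on the same geometries gives a 95.1 kcal/mol barrier in electronic energy above the minimum at the reactant end of the path at ωB97M-V/def2-TZVP//B3LYP-D3(BJ)/def2-SVP in the gas phase.

A further question is how far along the path the new bond reaches the midpoint of its change. The calculation finds that C9-C4 is half changed at 35% of the stretch of the path in which the bonds change.

What remains is the product end, where the separation of C9 and C4 and the energy are again the quantities to read. At this level of theory, 91% into the stretch of the path in which the bonds change, the energy at B3LYP-D3(BJ)/def2-SVP stands at 91.1 kcal/mol; C9-C4 is 1.56 Å long (bond order 0.79).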